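Which bonds change in the step `C[C:4](C)=[C:7](O)[N:8]=[C:9]=O>>C[C:4]1(C)[C:9](=O)[N:8]=[C:7]1O`, and what does its barrier come to in two kinds of calculation on one set of geometries? In this step, as in every member of its class, a carbon-carbon bond forms, a carbon-nitrogen single bond becomes a double bond, a carbon-carbon double bond becomes a single bond and a carbon-nitrogen double bond becomes a single bond; the members are steps that start from one molecule, all from a public data set and recomputed here. For the class it counts which bonds change and which of them share an atom, nothing else in the molecule; no member has more than 10 non-hydrogen atoms. The reactant `C[C:4](C)=[C:7](O)[N:8]=[C:9]=O` is one open-chain molecule. C4 carries two methyl groups and is joined to C7 by a double bond. C7 carries a hydroxyl group, and its remaining bond goes to N8, which gives the molecule an enol unit. N8 bears no hydrogen and stands between C7 and C9, joined to C7 by a single bond and to C9 by a double bond. It is the nitrogen of an isocyanate group, and C9 is the carbon of that group, with a double bond to oxygen. C4 and C9 stand three bonds apart as drawn. C4-C9 forms between them. In the same step C7-C4 drops to a single bond, C7-N8 rises to a double bond and N8-C9 drops to a single bond. The product `C[C:4]1(C)[C:9](=O)[N:8]=[C:7]1O` holds a new four-membered ring of three carbons and one nitrogen. In that ring C4 bears both methyl groups, C9 is a carbonyl carbon, and C7 bears the hydroxyl group. Barriers from the minimum at the reactant end of the path, in electronic energy, in the gas phase, on geometries optimised at B3LYP-D3(BJ)/def2-SVP. 34.6 kcal/mol at M06-2X/def2-TZVP, 31.6 kcal/mol at ωB97M-V/def2-TZVP: this step's barrier moves by -3.0 kcal/mol between the two. Among the 289 steps of its class computed alike the median move is -2.1 kcal/mol; between -2.8 kcal/mol and -1.5 kcal/mol lie eight of ten: this step lies under the lower end of that span. Take the barrier at M06-2X/def2-TZVP of a next step computed alike and add the median of its class; the barrier at ωB97M-V/def2-TZVP should lie within 0.7 kcal/mol of that: of the steps counted, eight of ten or more bear that out. With nothing added this step's barriers at M06-2X/def2-TZVP and at ωB97M-V/def2-TZVP lie 3.0 kcal/mol apart; once the median is added the distance is 0.9 kcal/mol (the sum: 32.5 kcal/mol): outside the allowance. This step is itself among the 289 steps counted.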